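`c1ccc(C/[N:5]=[CH:2]/[CH:3]=[CH:6]\[CH3:9])cc1>>c1ccc(C[NH:5]/[CH:2]=[CH:3]\[CH:6]=[CH2:9])cc1`

`Cc1ccc(/[N:5]=[CH:2]/[CH:3]=[CH:6]\[CH3:9])cc1>>Cc1ccc([NH:5]/[CH:2]=[CH:3]\[CH:6]=[CH2:9])cc1`

Read from left to right, both reactions drawn here are of one class: each is a [1,5] sigmatropic shift of hydrogen from a methyl group, cis to the imine carbon and facing the lone pair of nitrogen, to the nitrogen of a 1-azadiene, giving a dienamine.

Both reactions use the same stretch of five heavy atoms, N5, C2, C3, C6 and C9, and the same hydrogen, H9. In each starting molecule N5 is double-bonded to C2, a single bond joins C2 to C3, C3 is double-bonded to C6, and C6 carries the methyl carbon C9, which holds H9. The benzyl member and the 4-methylphenyl member make the same bond changes. H9-C9 breaks and H9-N5 forms in the same step. Along the chain, C2-N5 drops to a single bond, C3-C2 rises to a double bond, C6-C3 drops to a single bond and C9-C6 rises to a double bond. The one group that is changed sits directly on N5, an atom that gains a bond. In the benzyl member, N5 carries a methylene carbon with a phenyl ring on it. In the 4-methylphenyl member, N5 is bonded straight to a ring carbon, and the ring has a methyl group on the carbon opposite. In each product, N5 bears the former H9, its own group and C2, and C9 has become a terminal methylene carbon.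

Both kinds of energy are computed on one set of geometries, optimised at B3LYP-D3(BJ)/def2-SVP, with the harmonic frequencies from there; a barrier means, for both members, the height above the reactant at its lowest located minimum; two barriers that lie 1.0 kcal/mol or less apart count as too close to call; the level B3LYP-D3(BJ)/def2-SVP and the gas phase apply to every barrier here; a free energy here means 298.15 K and an ideal gas at 1 atm for every molecule.

In electronic energy one finds a barrier of 26.8 kcal/mol for the benzyl member and of 25.3 kcal/mol for the 4-methylphenyl member, a gap of 1.5 kcal/mol with the 4-methylphenyl member as the lower.

The benzyl member's barrier stands at 24.9 kcal/mol and the 4-methylphenyl member's at 23.7 kcal/mol in free energy: the 4-methylphenyl member has the lower barrier, by 1.2 kcal/mol.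

The barriers move by -1.9 kcal/mol for the benzyl member and by -1.6 kcal/mol for the 4-methylphenyl member between electronic energy and free energy; the gap between the two, counted as the 4-methylphenyl member's barrier less the benzyl member's, changes from -1.5 kcal/mol to -1.2 kcal/mol, by 0.3 kcal/mol.

Taking the counted pairs of the class together, 97 pairs of 87 reactions, the same change of the kind of energy moves a barrier by 1.8 kcal/mol in the median and a pair's gap by 0.3 kcal/mol, sizes without sign; eight of ten gaps move by 0.7 kcal/mol or less; among the 61 pairs with a called gap in electronic energy the order is the same in free energy for 59, the other way round for none and too close to call for 2; this pair is one of those counted.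

With a further pair of the class in view, the gap in electronic energy stands for the gap in free energy, give or take 0.7 kcal/mol in eight cases of ten; a single barrier is another matter: its median move, 1.8 kcal/mol, is at least twice the gap's, 0.3 kcal/mol; how true the harmonic treatment is lies outside these numbers.

This pair's gap moves by 0.3 kcal/mol, within the allowance of 0.7 kcal/mol; the order of the two holds, with the 4-methylphenyl member the lower in electronic energy as in free energy.

How often such an estimate holds was counted on some computed cases of the class; for further cases it may hold less often.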